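Two bonds have to break in `O=[C:9]1[CH2:6][C@@:4](c2cccnc2)(C(F)(F)F)[O:3]1>>O=[C:9]=[CH2:6].FC(F)(F)[C:4](c1cccnc1)=[O:3]`: C6-C4 and O3-C9. No bond forms between atoms that were apart, and the ring opens into two separate molecules.

What does the reactant hold? The reactant `O=[C:9]1[CH2:6][C@@:4](c2cccnc2)(C(F)(F)F)[O:3]1` is a four-membered ring of three carbons and one oxygen. C9 is the carbonyl carbon of the ring, bonded to its exocyclic oxygen, to the methylene carbon C6 and to the ring oxygen O3. C4 is bonded to O3 and C6, and it also carries a pyridine ring and a trifluoromethyl group.

Where do the fragments go? Cutting C6-C4 and O3-C9 splits the ring across, with C9 and C6 on one side and C4 and O3 on the other. C6-C9 rises to a double bond, and the fragment with the exocyclic oxygen is the ketene `C=C=O`. C4-O3 rises to a double bond, and the other fragment is the ketone `O=C(c1cccnc1)C(F)(F)F`.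

What stays untouched? The pyridine ring and the trifluoromethyl group stay on C4, and the two hydrogens stay on C6. The stereocentre at C4 is lost, as the ketone carbon carries three substituents. Every structure as drawn is neutral.

What does it cost to pass from the ring to the two fragments?

Energies are electronic, at B3LYP-D3(BJ)/def2-SVP; the barrier is counted from the minimum at the reactant end of the path; each number in a solvent rests on single points at the gas-phase geometries and is set against the gas phase; 0.5 kcal/mol or less counts as about the same. The calculation finds a barrier of 52.7 kcal/mol in the gas phase for this ring opening. In acetonitrile the conductor-like model raises the barrier by 2.2 kcal/mol and SMD raises it by 3.0 kcal/mol. In toluene the conductor-like model raises the barrier by 1.2 kcal/mol and SMD raises it by 1.6 kcal/mol. Of the two solvents in the conductor-like model, acetonitrile gives the higher barrier, by 1.0 kcal/mol.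

The charges are IAO charges. The labelled atoms are C9, C6, C4 and O3, the ring atoms of the reactant as drawn, and the bonds that change at them are C6-C4 and O3-C9, which break, and C6-C9 and C4-O3, which rise to double bonds. At the transition state the labelled atoms bear 0.26 e more charge, signs aside, than at the reactant end of the path. Take 100 steps computed alike whose labelled atoms bear over 0.10 e more charge, signs aside, at the transition state: acetonitrile in the conductor-like model lowers the barrier in 71 of them, leaves it about the same in 20 and raises it in 9; this step is among the 9 with the higher barrier; in SMD acetonitrile raises this step's barrier.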